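The case under discussion is this one: `C[C:2](=[CH2:3])[C:6](C)=[CH2:7].c1coc([C:8](c2ccco2)=[S:4])c1>>C[C:2]1=[C:6](C)[CH2:7][S:4][C:8](c2ccco2)(c2ccco2)[CH2:3]1`. In the diene `[CH2:3]=[C:2](C)[C:6](=[CH2:7])C`, C3 and C7 are the two methylene ends, and each is attached to a carbon that bears a methyl group, C2 and C6 respectively. C2 and C6 are joined to each other. In `[S:4]=[C:8](c1ccco1)c1ccco1`, C8 carries two furan rings as well as its double bond to S4. Read across the arrow, two bonds form, C3-C8 and C7-S4. C8-S4 drops to a single bond, as do C3-C2 and C6-C7, and C2-C6 rises to a double bond. The product holds one new six-membered ring beside the two furan rings. As drawn, from left to right, this step is a hetero-Diels-Alder reaction of a diene with a thiocarbonyl compound.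

The questions for this step all concern one quantity. How high is its barrier, and from which zero, in which kind of energy and at which level is that height counted? How far does the number move when the structures stay as they are and the level changes? What becomes of it once a continuum solvent surrounds the molecules?

Unless something else is named, barriers are counted from the separated molecules and given in electronic energy, in the gas phase, at ωB97M-V/def2-TZVP//B3LYP-D3(BJ)/def2-SVP. On this convention the calculation finds a barrier of 12.1 kcal/mol in electronic energy above the separated molecules at ωB97M-V/def2-TZVP//B3LYP-D3(BJ)/def2-SVP in the gas phase. How much does that number owe to the level chosen? Keeping the structures of the saddle point and of the minima on both sides as B3LYP-D3(BJ)/def2-SVP gave them, the barrier in electronic energy above the separated molecules in the gas phase is 6.4 kcal/mol at B3LYP-D3(BJ)/def2-SVP, 10.0 kcal/mol at B3LYP-D3(BJ)/def2-TZVP, 10.6 kcal/mol at M06-2X/6-311+G(d,p), 12.5 kcal/mol at ωB97X-D/6-311+G(d,p) and 12.1 kcal/mol at ωB97M-V/def2-TZVP.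

Each of these figures belongs to the same saddle point, and each can also be read as a shift against the level that produced the geometries. Within one functional, set against B3LYP-D3(BJ)/def2-SVP, B3LYP-D3(BJ)/def2-TZVP//B3LYP-D3(BJ)/def2-SVP raises the barrier, counted from the separated molecules, by 3.6 kcal/mol; both barriers are in electronic energy in the gas phase. With a different functional, set against B3LYP-D3(BJ)/def2-SVP, M06-2X/6-311+G(d,p)//B3LYP-D3(BJ)/def2-SVP raises the barrier, counted from the separated molecules, by 4.2 kcal/mol; both barriers are in electronic energy in the gas phase. The third comparison of this kind runs the same way: set against B3LYP-D3(BJ)/def2-SVP, ωB97X-D/6-311+G(d,p)//B3LYP-D3(BJ)/def2-SVP raises the barrier, counted from the separated molecules, by 6.1 kcal/mol; both barriers are in electronic energy in the gas phase.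

The last variation concerns the surroundings of the molecules. Its starting value is a barrier of 6.4 kcal/mol in electronic energy above the separated molecules at B3LYP-D3(BJ)/def2-SVP in the gas phase. In the first solvent treated, the barrier, counted from the separated molecules, rises by 2.1 kcal/mol on the way from the gas phase into a conductor-like polarizable continuum model of acetonitrile, at B3LYP-D3(BJ)/def2-SVP, in electronic energy. Next, the barrier, counted from the separated molecules, rises by 2.2 kcal/mol on the way from the gas phase into the SMD (solvation model based on density) continuum model of acetonitrile, at B3LYP-D3(BJ)/def2-SVP, in electronic energy. For the other solvent, the barrier, counted from the separated molecules, rises by 1.8 kcal/mol on the way from the gas phase into the SMD (solvation model based on density) continuum model of toluene, at B3LYP-D3(BJ)/def2-SVP, in electronic energy.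

Where does the step lead? The path ends at the product `CC1=C(C)CC(c2ccco2)(c2ccco2)SC1`. The step has a reaction energy that comes to -20.0 kcal/mol in electronic energy between the minima at the two ends of the path at B3LYP-D3(BJ)/def2-SVP in the gas phase. The same step has a reaction energy that comes to -28.2 kcal/mol in electronic energy between the minima at the two ends of the path at ωB97M-V/def2-TZVP//B3LYP-D3(BJ)/def2-SVP in the gas phase.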